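`c1(-c2ccccc2)c(C#N)[c:6]([s:1]c1)[NH:2][C:7](/[C:3](=C/N(C)C)C#N)=[O:5]`

Begin with the rings. A thiophene ring carries a phenyl ring through a single bond, the neighbouring ring carbon bears a cyano group, and the next carbon, C6, sits beside S1 and holds the amide nitrogen N2. From N2, which keeps H2, the chain runs to the carbonyl carbon C7 with O5, then on to C3, which bears another cyano group and a double bond to a carbon holding a dimethylamino group. Here is the molecule: `c1(-c2ccccc2)c(C#N)[c:6]([s:1]c1)[NH:2][C:7](/[C:3](=C/N(C)C)C#N)=[O:5]`

The moving part is C7-N2, the link between the carbonyl carbon and the nitrogen. What happens here is a rotation around the bond from carbon to nitrogen of an N-aryl amide. Which atoms trade sides as it turns? In the first minimum C6 stands on the side of O5, and in the second minimum H2 does. The origin of both energies and geometries is the neural network potential OrbMol v2. Before any result, follow how a forecaster read the drawing alone.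

The forecaster first saw a secondary amide whose nitrogen carried a thienyl ring made electron-poor by the adjacent cyano group, and whose carbonyl carbon carried a push-pull enamine fragment. Both features seemed to weaken the donation from N2 into C7, the ring competing for the nitrogen lone pair while the dimethylamino group pushed density through C3 into the carbonyl, and on that basis alone the barrier looked set to fall below that of an ordinary amide. Against this, the forecaster judged the start especially well stabilised, with the molecule flat and S1 close to O5 in a favourable contact that rotation would lose, and nudged the estimate upward. At the transition state the nitrogen lone pair was pictured as decoupled from the carbonyl, with N2 pyramidalising somewhat and the axis stretching to almost a single bond. In the end form, with H2 facing O5, the thienyl ring seemed pushed against the substituted C3, which promised strain and twisting with the sulfur-oxygen contact gone, and the forecaster placed that form clearly uphill.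

Now the calculation. Barriers start from the starting minimum, as gas-phase electronic energy, except where stated. The turn crosses a saddle point 17.5 kcal/mol above the start in electronic energy. One starting conformer lies behind the barrier. How did the forecast do? The forecast of 14.0 kcal/mol for the barrier in electronic energy was 3.5 kcal/mol too low. Add the thermal terms and you reach a barrier of 16.9 kcal/mol in free energy at 298 K, low modes treated after Grimme. Where does the turn finish? The end lies 8.1 kcal/mol above the start in electronic energy. In free energy at 298 K, end minus start is 8.0 kcal/mol. The forecast of 5.5 kcal/mol for end minus start in electronic energy came out 2.6 kcal/mol too low. The way home costs 9.4 kcal/mol in electronic energy for the reverse step.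

How far does the bond turn? The torsion O5-C7-N2-H2 runs from about 180° in the first minimum to 70° at the saddle point and to about 5° in the second minimum. The torsion angle O5-C7-N2-C6 runs from about 0° in the first minimum to -65° in the transition structure and to about -160° in the second minimum. At the saddle point C6 and H2 straddle the carbonyl plane and lean toward O5. And the axis? In the first minimum C7-N2 is 1.37 Å, at the transition state 1.45 Å, in the second minimum 1.38 Å. For the axis at the transition state the forecast stood at 1.43 Å, 0.02 Å too short. And the nitrogen? The sum of the three bond angles at N2 is 360° in the first minimum, about 345° in the transition state and 359° in the second minimum. At the saddle point C7-O5 measures 1.21 Å; it is 1.22 Å in the first minimum and 1.22 Å in the second minimum. In the first minimum C7-C3 is 1.48 Å, at the transition state 1.46 Å, in the second minimum 1.48 Å. Keep one caveat in view. Just one of the two ways over the top was followed. What does the thiophene ring do? The departure from flat about N2-C6 passes from about 0° in the first minimum to about 40° at the transition state and to about 55° in the second minimum. The group joined through N2-C6 turns as well. The potential mimics ωB97M-V in def2-TZVPD.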